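We begin at the reactant end of the path and write the step down as drawn: `CC[CH2:9][C@@:4]([O-:2])([OH:3])[C:5](C(C)C)=[O:7]>>CC[CH2:9][C@:5](C(C)C)([C:4](=[O:2])[OH:3])[O-:7]`

As drawn, from left to right, this step is a 1,2-shift of a carbon group in the hydroxide adduct of an aliphatic 1,2-diketone, the migration step of the benzilic acid rearrangement.

Let us read the left-hand side atom by atom. C4 carries four groups: O2, which bears the negative charge; the hydroxyl oxygen O3; the methylene carbon C9, at the head of a propyl chain; and C5. C5 is a carbonyl carbon, with a double bond to O7 and an isopropyl group as its other substituent.

Now we turn to the right-hand side. There C9 is bonded to C5, and C4 has lost it. So C9-C5 forms and C4-C9 breaks. C4 and C5 stay bonded to each other on both sides of the arrow, which means that the chain on C9 passes from one of these two neighbouring carbons to the other. In the drawing, O2-C4 rises to a double bond, and C5-O7 drops to a single bond. The negative charge now stands on O7, and C4 belongs to a carboxylic acid group. The isopropyl group stays on C5, and the hydrogen stays on O3, so no proton moves in the step as drawn. Each side carries one negative charge.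

We want numbers for this shift, so we fix our terms: energies are given in electronic energy at B3LYP-D3(BJ)/ma-def2-SVP (with p functions on hydrogen) in a conductor-like polarizable continuum model of water and a barrier is counted from the minimum at the reactant end of the path, unless something else is named; the geometries were optimised in that medium too. For the bonds at C9, the bond orders are of Wiberg's kind, in the IAO basis. Along the path the bonds change in one stage.

The atom to watch is C9, with its bonds to C4 and C5. 24% of the way along the stretch of the path in which the bonds change, the electronic energy at B3LYP-D3(BJ)/ma-def2-SVP (with p functions on hydrogen) in a conductor-like polarizable continuum model of water lies 13.6 kcal/mol above the minimum at the reactant end of the path; C9-C5 measures 2.27 Å (bond order 0.11), C4-C9 measures 1.82 Å (0.70).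

Where does the transition state lie? 45% of the stretch of the path in which the bonds change lies before the transition state.

And how far have the two bonds come at that transition state? The two forming and breaking bonds have made 46% of their change in bond order at the transition state, on average: by that measure (under 40% early, over 60% late) it is central; where it lies on the way, in per cent of the stretch, is another measure.

How high does the path reach there? The calculation finds a barrier of 19.1 kcal/mol in electronic energy above the minimum at the reactant end of the path at B3LYP-D3(BJ)/ma-def2-SVP (with p functions on hydrogen) in a conductor-like polarizable continuum model of water. Beside it stands a barrier of 22.1 kcal/mol in electronic energy above the minimum at the reactant end of the path at ωB97M-V/def2-TZVP//B3LYP-D3(BJ)/ma-def2-SVP (with p functions on hydrogen) in a conductor-like polarizable continuum model of water.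

We return to C9 and read its two bonds again. 50% of the way along the stretch of the path in which the bonds change, the electronic energy at B3LYP-D3(BJ)/ma-def2-SVP (with p functions on hydrogen) in a conductor-like polarizable continuum model of water lies 18.9 kcal/mol above the minimum at the reactant end of the path; C9-C5 measures 2.16 Å (bond order 0.36), C4-C9 measures 2.17 Å (0.31).

The path goes on beyond the point at 50% of that stretch: the energy there is still 23.1 kcal/mol above the minimum at the product end of the path. The step as a whole carries a -4.2 kcal/mol reaction energy in electronic energy between the minima at the two ends of the path at B3LYP-D3(BJ)/ma-def2-SVP (with p functions on hydrogen) in a conductor-like polarizable continuum model of water.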